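How high is the barrier of this step, when one saddle point can be quoted as several different numbers?

Let us start with the drawing, since everything else grows out of it: `COC(=O)[C:2]1=[CH:5][C@H:7]2C[C@@H](F)[C@@H:6]1[O:3][C:8]2=O>>COC(=O)[C:2]1=[CH:6][C@H](F)C[CH:7]=[CH:5]1.O=[C:8]=[O:3]`. On the left, C2 carries the methyl ester group and is double-bonded to C5. C6 is joined to C2, to O3 of the lactone bridge, and to the ring carbon that bears the fluorine. C7 bears C8, the lactone carbonyl carbon, whose other single bond runs to O3. Two bonds break, C7-C8 and C6-O3. On the right, C5-C2 has dropped to a single bond, C7-C5 and C2-C6 have each risen to a double bond, and O3-C8 has risen to a double bond in the carbon dioxide that leaves.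

The step drawn here, read from left to right, is a retro-Diels-Alder loss of carbon dioxide from the bicyclic adduct of a 2-pyrone and an alkene.

What might one foresee from these structures alone? The forecaster reasoned that the ester on C2 would conjugate with the forming diene and so lower the energy. The forecaster reasoned that the allylic position of C7 would weaken the C7-C8 bond in the transition state. The forecaster thought that the fluorine should strengthen the neighbouring carbon-oxygen bond and raise the barrier. The forecaster expected the reaction to release energy on forming a conjugated diene ester and a very stable carbon dioxide molecule.

Two questions now stand open: which kind of energy, and counted from where? To pin that down, take this convention: unless something else is named, an energy here is an electronic energy at ωB97M-V/def2-TZVP on geometries from B3LYP-D3(BJ)/def2-SVP in the gas phase and a barrier is counted from the reactant at its lowest located minimum.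

Bare electronic energy comes first, and the calculation finds a barrier of 39.0 kcal/mol in electronic energy above the reactant at its lowest located minimum at ωB97M-V/def2-TZVP//B3LYP-D3(BJ)/def2-SVP in the gas phase. The blind forecast of 31.0 kcal/mol for the barrier in electronic energy above the reactant at its lowest located minimum at ωB97M-V/def2-TZVP//B3LYP-D3(BJ)/def2-SVP in the gas phase was 8.0 kcal/mol too low.

Now walk through the other kinds of energy, one term at a time. Zero-point energy is the vibrational energy that a molecule retains even in its lowest vibrational state. With zero-point energy included, the saddle point stands at a barrier of 36.5 kcal/mol in electronic energy with zero-point energy above the reactant at its lowest located minimum at ωB97M-V/def2-TZVP//B3LYP-D3(BJ)/def2-SVP in the gas phase. Next comes a barrier of 36.9 kcal/mol in enthalpy above the reactant at its lowest located minimum at ωB97M-V/def2-TZVP//B3LYP-D3(BJ)/def2-SVP in the gas phase. The free-energy count then arrives at a barrier of 36.0 kcal/mol in free energy (harmonic, 1 atm) above the reactant at its lowest located minimum at ωB97M-V/def2-TZVP//B3LYP-D3(BJ)/def2-SVP in the gas phase. Treating the low modes separately gives a barrier of 36.1 kcal/mol in free energy (low modes after Grimme, 1 atm) above the reactant at its lowest located minimum at ωB97M-V/def2-TZVP//B3LYP-D3(BJ)/def2-SVP in the gas phase. The standard state is the final term to vary: the harmonic treatment comes to a barrier of 36.0 kcal/mol in free energy (harmonic, 1 M) above the reactant at its lowest located minimum at ωB97M-V/def2-TZVP//B3LYP-D3(BJ)/def2-SVP in the gas phase, and the treatment of low modes comes to a barrier of 36.1 kcal/mol in free energy (low modes after Grimme, 1 M) above the reactant at its lowest located minimum at ωB97M-V/def2-TZVP//B3LYP-D3(BJ)/def2-SVP in the gas phase.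

The zero of the count is the other choice. The minimum at the reactant end of the path is a starting point of its own, and it carries a barrier of 38.8 kcal/mol in electronic energy above the minimum at the reactant end of the path at ωB97M-V/def2-TZVP//B3LYP-D3(BJ)/def2-SVP in the gas phase.

Where does the step lead? The path has a reaction energy that comes to -5.0 kcal/mol in electronic energy between the minima at the two ends of the path at ωB97M-V/def2-TZVP//B3LYP-D3(BJ)/def2-SVP in the gas phase. It also shows a reaction energy that comes to -7.3 kcal/mol in electronic energy between the minima at the two ends of the path at B3LYP-D3(BJ)/def2-SVP in the gas phase. The separated molecules give a reaction energy that comes to -1.9 kcal/mol in electronic energy between the separate, relaxed molecules of the two sides at ωB97M-V/def2-TZVP//B3LYP-D3(BJ)/def2-SVP in the gas phase. The blind forecast of -16.0 kcal/mol for the reaction energy in electronic energy between the separate, relaxed molecules of the two sides at ωB97M-V/def2-TZVP//B3LYP-D3(BJ)/def2-SVP in the gas phase was 14.1 kcal/mol too low.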